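Which of the two new carbon-carbon bonds in this step has come further at the transition state? Here is the step: `c1(cc(/[CH:4]=[CH:6]/C(=O)c2sccc2)ccc1Oc1nnnn1-c1ccccc1)OC.o1[cH:7][cH:9][cH:2][cH:8]1>>c1(-n2nnnc2Oc2ccc([C@H:4]3[C@H:7]4O[C@@H:8]([C@@H:6]3C(c3cccs3)=O)[CH:2]=[CH:9]4)cc2OC)ccccc1`. Read left to right, the step is a Diels-Alder reaction.

Start with the drawing. The alkene of the substrate is C4=C6. The furan offers the ring carbons C7, C9, C2 and C8, and both C7 and C8 are bonded to the ring oxygen. C4-C7 forms, and C6-C8 forms. C4-C6 drops to a single bond. In the furan ring, C7-C9 and C2-C8 drop to single bonds, while C9-C2 turns into a double bond. In the product the oxygen bridges C7 and C8.

Now the neighbours of the reacting atoms. C4 carries the aryl ring, with its methoxy group and its oxygen link to the phenyl tetrazole. C6 carries the ketone carbonyl, and behind that stands a thiophene ring. The furan itself has no substituent, so all the difference between the two new bonds has to come from the substrate side. That leaves several open questions. Do the two new bonds differ in length at the saddle point? How far have the bonds inside the furan ring changed there? Which partner gives up charge? How large is the barrier, and where does the step finish? Both energies and geometries were taken from OrbMol v2, a neural network potential. The potential was fitted to ωB97M-V with def2-TZVPD. A small network taught on related steps at the potential's target DFT level corrected both geometries and energies.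

Take the distances. In the calculation, C6-C8 at the saddle, 2.21 Å, is longer than C4-C7, 2.01 Å. The product has C4-C7 at 1.56 Å at the end of the path and C6-C8 at 1.57 Å at the path's product end.

Next, the bonding itself. From here on, bond orders (Wiberg) and charges are from GFN2-xTB. The saddle point shows a bond order of 0.43 for C4-C7 at the saddle and a bond order of 0.31 for C6-C8. The alkene of the substrate has a bond order of 1.36 for C4-C6. Inside the furan ring the computed structure has a bond order of 1.28 for C7-C9, a bond order of 1.32 for C2-C8 and a bond order of 1.56 for C9-C2.

Which partner gives up charge? The furan has given up electron density at the saddle point, and the substrate has taken up electron density at the transition state.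

That leaves the energy. For the figures here, barriers count from the separated molecules, as gas-phase electronic energy. This step faces a barrier that comes to 16.4 kcal/mol. For the product side, the calculation yields a -12.4 kcal/mol reaction energy, between the separate, relaxed molecules of both sides. The path was followed from a single initial conformer. The carbonyl group on the alkene lies under the diene (endo), and the other approach is not told here.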